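On seeing `[CH:8]#[CH:5].C1CC1O[BH:6]OC1CC1>>C1CC1O[B:6](OC1CC1)[CH:8]=[CH2:5]`, the forecaster thought at once of the boron centre. As drawn, from left to right, this step is a hydroboration of an alkyne by a free monomeric borane, boron and hydrogen adding to one side over four centres. Partner A is `[CH:8]#[CH:5]`, which bears C5 and C8, and partner B is `[BH:6](OC1CC1)OC1CC1`, which bears B6 and H6. Read from the structures, C8 and C5 are joined by a triple bond, and each carries one hydrogen. B6 carries H6 and two oxygens, and each oxygen bears a three-membered carbon ring. On the right of the arrow, C8 bears B6, C5 bears the former H6, and C8-C5 is drawn as a double bond. The boron keeps both oxygens and both rings. Two bonds form, C8-B6 and C5-H6, and one breaks, B6-H6.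

The forecaster reasoned that the lone pairs on both oxygens would donate into the empty p orbital on boron. It reasoned that this donation would quench the Lewis acidity of B6 and make the attack of boron on the alkyne harder. B6 would have to give up part of its oxygen stabilisation as it pyramidalised and took up electron density. That cost should appear in the barrier above the complex of the two partners. The forecaster judged the cyclopropyl rings to be remote spectators. The forecaster reasoned that a barrier of this kind would place the saddle point midway along the path, so that the transition state would be central. At that point B6-H6 should be stretched and C5-H6 should still be long. The forecaster judged that a figure could be put on the barrier and on both of these lengths.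

The discussion now turns to the computed path of this one step. For what follows, the level is ωB97M-V/def2-TZVP//B3LYP-D3(BJ)/def2-SVP in the gas phase and the energies are given in electronic energy, unless something else is named; a barrier is counted from the complex of the two partners. How high is the climb? On the first count the calculation gives a 29.6 kcal/mol barrier in electronic energy above the separated molecules at B3LYP-D3(BJ)/def2-SVP in the gas phase. The second count is a 35.8 kcal/mol barrier in electronic energy above the complex of the two partners at ωB97M-V/def2-TZVP//B3LYP-D3(BJ)/def2-SVP in the gas phase. The blind forecast of 22.0 kcal/mol for the barrier in electronic energy above the complex of the two partners at ωB97M-V/def2-TZVP//B3LYP-D3(BJ)/def2-SVP in the gas phase came out 13.8 kcal/mol too low. The step as a whole carries a reaction energy in electronic energy between the minima at the two ends of the path at ωB97M-V/def2-TZVP//B3LYP-D3(BJ)/def2-SVP in the gas phase that comes to -45.5 kcal/mol.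

What does each partner pay at the top of the climb? The electronic distortion energy of partner B at B3LYP-D3(BJ)/def2-SVP in the gas phase, 36.4 kcal/mol, is larger than that of partner A, 6.5 kcal/mol. Against this stands an electronic interaction energy of -13.2 kcal/mol between the two distorted partners at the transition state at B3LYP-D3(BJ)/def2-SVP in the gas phase. As for the frontier orbitals, the gap from the HOMO of partner A to the LUMO of partner B at B3LYP-D3(BJ)/def2-SVP, 9.0 eV, is larger than the gap from the HOMO of partner B to the LUMO of partner A at B3LYP-D3(BJ)/def2-SVP, 7.9 eV.

The geometry is the next question. The saddle point has a single imaginary frequency of 643i cm-1. C5-H6 makes up 81% of the stretching of the three forming and breaking bonds in the imaginary mode, and C8-B6 makes up 16% of the stretching of the three forming and breaking bonds in the imaginary mode. The new bond to boron appears with a C8-B6 distance of 1.78 Å at the transition state, set beside a C8-B6 distance of 1.56 Å at the product end of the path. Next in the geometry are a C5-H6 distance of 1.10 Å at the product end of the path and a C5-H6 distance of 1.75 Å at the transition state. The forecast of 1.50 Å for C5-H6 came out 0.25 Å too short. The breaking bond shows a B6-H6 distance of 1.21 Å at the reactant end of the path and a B6-H6 distance of 1.27 Å at the transition state. The forecast of 1.40 Å for B6-H6 came out 0.13 Å too long.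

Where has the electron density gone, and how far has each bond come? From here on, charges are IAO charges and bond orders are Wiberg bond orders in the IAO basis, at B3LYP-D3(BJ)/def2-SVP. Partner A has given up 0.22 e of charge at the transition state, and partner B has taken up 0.22 e of charge at the transition state. On the alkyne carbon that receives the hydrogen, the calculation sets a charge of -0.20 e on C5 at the reactant end of the path beside a charge of -0.04 e on C5 at the transition state. The optimised structure has a bond order of 0.53 for C8-B6, a bond order of 0.17 for C5-H6 and a bond order of 0.69 for B6-H6. The bond between the two carbons stands at a bond order of 2.33 for C8-C5. Bond by bond, C8-B6 has covered 53% of the way to its product bond order, C5-H6 has covered 18% of the way to its product bond order and B6-H6 has covered 27% of the way to its product bond order. The three forming and breaking bonds have made 33% of their change in bond order on average. The blind forecast that the transition state would be central does not hold: the saddle point is early.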